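Which bonds have to be made and broken in `CC(C)O[C:9](=[O:8])[CH:7]=[C:2]=[O:1].FC(F)(F)[C:6]#[CH:10]>>CC(C)O[c:9]1[o:8][cH:10][c:6](C(F)(F)F)[c:2](=[O:1])[cH:7]1`? As drawn, from left to right, this step is a [4+2] cycloaddition of an alpha-oxoketene with an alkyne to a 4H-pyran-4-one. Two bonds form, O8-C10 and C2-C6, and no bond breaks outright as drawn; the remaining changes are changes of bond order along the atoms between them.

Which atoms does each molecule bring? The alpha-oxoketene `CC(C)O[C:9](=[O:8])[CH:7]=[C:2]=[O:1]` is an open chain. An isopropyl group sits on an oxygen, and that oxygen sits on C9. C9 is double-bonded to O8 and single-bonded to C7, C7 carries one hydrogen and is double-bonded to C2, and C2 is double-bonded to O1. So C2 is the ketene carbon, with a double bond to each neighbour, and O8 is the carbonyl oxygen of the ester group. The alkyne `[CH:10]#[C:6]C(F)(F)F` brings two reacting atoms joined by a triple bond: C10, the terminal carbon with its hydrogen, and C6, which carries the trifluoromethyl group.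

How do the two molecules join? The four atoms O8, C9, C7 and C2 form one run, and its two end atoms take up the alkyne. O8 bonds to C10, the carbon with the hydrogen, and C2 bonds to C6, the carbon with the trifluoromethyl group.

What happens to the bonds in between? O8-C9 drops to a single bond, C9-C7 rises to a double bond, and C7-C2 drops to a single bond. The triple bond C10-C6 becomes a double bond. Nothing leaves: every atom of both molecules stands in the product.

The new ring of `CC(C)O[c:9]1[cH:7][c:2](=[O:1])[c:6](C(F)(F)F)[cH:10][o:8]1` has six atoms, one oxygen and five carbons. O8 now bears C9 and C10, C2 bears C6 and has O1 outside the ring as a carbonyl oxygen, and C9 has the isopropoxy group.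

Both barriers count from the separated molecules, at B3LYP-D3(BJ)/def2-SVP, with geometries and harmonic frequencies of that level, as ideal gases at 298.15 K and 1 atm each; in this class two molecules meet at the saddle point. From electronic to Gibbs free energy a barrier adds three changes: zero-point energy, thermal enthalpy, and entropy times minus the temperature. The barrier goes from 17.0 kcal/mol in electronic energy to 29.9 kcal/mol in free energy: by +12.9 kcal/mol. The entropy term alone comes to +12.4 kcal/mol: at the saddle point two molecules move as one unit, and free motion has turned into vibration. Over 239 counted reactions of the class: a median of +12.7 kcal/mol, +11.4 kcal/mol to +13.9 kcal/mol for four in five; here it lies inside that range. Among these reactions a correction of +12.7 kcal/mol brought the electronic barrier to the one in free energy, within a margin of 1.3 kcal/mol, in at least four cases in five. For this reaction the sum is 29.7 kcal/mol, the computed barrier 29.9 kcal/mol: a gap of 0.2 kcal/mol, inside the margin. With the geometries unchanged, a better level, ωB97M-V/def2-TZVP, gives this step an electronic barrier of 24.6 kcal/mol.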